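The question is what number the barrier of the step `FC(F)(F)O[c:11]1[n:8][n:1][cH:10][n:7][n:4]1.[CH:3]#[CH:5]>>FC(F)(F)O[C@:11]12[N:8]=[N:1][C@H:10]([N:7]=[N:4]1)[CH:5]=[CH:3]2` takes, and how that number moves with its zero, level and medium. The ring of `FC(F)(F)O[c:11]1[n:8][n:1][cH:10][n:7][n:4]1` has six atoms, four of them nitrogen. C11 carries the trifluoromethoxy group and has N4 and N8 as neighbours, while C10 carries a hydrogen and has N1 and N7 as neighbours. In `[CH:3]#[CH:5]`, C3 and C5 each carry one hydrogen. As drawn, from left to right, this step is a Diels-Alder reaction of an azine with an alkyne. The two bonds that form are C11-C3 and C10-C5. In the product `FC(F)(F)O[C@:11]12[CH:3]=[CH:5][C@H:10]([N:1]=[N:8]1)[N:7]=[N:4]2`, N4-N7 and N8-N1 are double bonds, C3-C5 is a double bond, and C11-N4, C11-N8, N1-C10 and N7-C10 are single bonds.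

The forecaster reasoned that the ring would accept electron density from the alkyne. It thought the trifluoromethoxy group on C11 should make the ring a better acceptor. The forecaster judged acetylene a reluctant partner that would have to bend at both ends. The forecaster expected the lost stabilisation of the ring to cost relatively little. The forecaster mistakenly reasoned that the bridged cage would give back less than an alkene partner would, although addition to an alkyne generally releases more energy than addition to an alkene, and it expected a step downhill but not strongly so.

For the numbers, energies are given in electronic energy at ωB97M-V/def2-TZVP//B3LYP-D3(BJ)/def2-SVP in the gas phase and a barrier is counted from the separated molecules, unless something else is named. The calculation finds a barrier of 17.6 kcal/mol at ωB97M-V/def2-TZVP//B3LYP-D3(BJ)/def2-SVP in the gas phase, in electronic energy, above the separated molecules. The blind forecast of 21.0 kcal/mol for the barrier in electronic energy above the separated molecules at ωB97M-V/def2-TZVP//B3LYP-D3(BJ)/def2-SVP in the gas phase turned out 3.4 kcal/mol too high.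

The two partners also form a complex, a minimum at the reactant end of the path. From that minimum the climb comes out as a barrier of 21.7 kcal/mol at ωB97M-V/def2-TZVP//B3LYP-D3(BJ)/def2-SVP in the gas phase, in electronic energy, above the complex of the two partners. The gap between the two zeros can also be read at the level of the geometries. Counted from the complex of the two partners the barrier in electronic energy at B3LYP-D3(BJ)/def2-SVP in the gas phase is 5.7 kcal/mol higher than counted from the separated molecules. Keep basis-set superposition in mind: with a double-zeta basis, partners that sit close use each other's basis functions, so the complex and the saddle point both come out a few kcal/mol too low relative to the separated molecules.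

The next question is the level, with the geometries kept. Level after level on the same structures (the saddle point and the minima on both sides, from B3LYP-D3(BJ)/def2-SVP), the barrier in electronic energy above the separated molecules in the gas phase reads 13.5 kcal/mol at B3LYP-D3(BJ)/def2-SVP, 16.7 kcal/mol at B3LYP-D3(BJ)/def2-TZVP, 17.3 kcal/mol at M06-2X/def2-TZVP, 20.1 kcal/mol at ωB97X-D/def2-TZVP and 17.6 kcal/mol at ωB97M-V/def2-TZVP. Shift by shift, from B3LYP-D3(BJ)/def2-SVP to B3LYP-D3(BJ)/def2-TZVP//B3LYP-D3(BJ)/def2-SVP the barrier, counted from the separated molecules, rises by 3.2 kcal/mol; both barriers are in electronic energy in the gas phase. Next, from B3LYP-D3(BJ)/def2-SVP to M06-2X/def2-TZVP//B3LYP-D3(BJ)/def2-SVP the barrier, counted from the separated molecules, rises by 3.8 kcal/mol; both barriers are in electronic energy in the gas phase. Then, from B3LYP-D3(BJ)/def2-SVP to ωB97X-D/def2-TZVP//B3LYP-D3(BJ)/def2-SVP the barrier, counted from the separated molecules, rises by 6.6 kcal/mol; both barriers are in electronic energy in the gas phase.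

Last comes the medium, with two continuum models for each of two solvents. At B3LYP-D3(BJ)/def2-SVP, in electronic energy, a conductor-like polarizable continuum model of acetonitrile in place of the gas phase moves the barrier, counted from the separated molecules, by 0.6 kcal/mol: the two values count as about the same. Alongside it, at B3LYP-D3(BJ)/def2-SVP, in electronic energy, the SMD (solvation model based on density) continuum model of acetonitrile in place of the gas phase raises the barrier, counted from the separated molecules, by 1.7 kcal/mol. Turning to the second solvent, at B3LYP-D3(BJ)/def2-SVP, in electronic energy, a conductor-like polarizable continuum model of toluene in place of the gas phase moves the barrier, counted from the separated molecules, by 0.5 kcal/mol: the two values count as about the same. Finally, at B3LYP-D3(BJ)/def2-SVP, in electronic energy, the SMD (solvation model based on density) continuum model of toluene in place of the gas phase raises the barrier, counted from the separated molecules, by 2.2 kcal/mol.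

The step leads to the bicyclic product, and three figures describe that end. The step has a -34.4 kcal/mol reaction energy at B3LYP-D3(BJ)/def2-SVP in the gas phase, in electronic energy, between the minima at the two ends of the path. It also has a -35.3 kcal/mol reaction energy at ωB97M-V/def2-TZVP//B3LYP-D3(BJ)/def2-SVP in the gas phase, in electronic energy, between the minima at the two ends of the path. Its balance is a -40.3 kcal/mol reaction energy at ωB97M-V/def2-TZVP//B3LYP-D3(BJ)/def2-SVP in the gas phase, in electronic energy, between the separate, relaxed molecules of the two sides. The blind forecast of -18.0 kcal/mol for the reaction energy in electronic energy between the separate, relaxed molecules of the two sides at ωB97M-V/def2-TZVP//B3LYP-D3(BJ)/def2-SVP in the gas phase turned out 22.3 kcal/mol too high.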